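State, for the step `C[S:7]Cc1ccc(F)cc1.CO[CH2:1][Br:2]>>CO[CH2:1][S@@+:7](C)Cc1ccc(F)cc1.[Br-:2]`, how high the barrier is and where on the path the transition state lies.

The reactant end of the path holds two neutral molecules. In `C[S:7]Cc1ccc(F)cc1`, the sulfide, S7 is bonded to a methyl carbon and to a benzylic methylene carbon, and the benzene ring carries a fluorine atom para to that methylene group. In `CO[CH2:1][Br:2]`, the alkyl halide, C1 is a methylene carbon bonded to the methoxy oxygen and to Br2. The right side of the arrow shows two charged species. In `CO[CH2:1][S@@+:7](C)Cc1ccc(F)cc1`, S7 bears three carbon substituents and a formal positive charge, and C1 stands between the methoxy oxygen and S7. In `[Br-:2]`, Br2 is a free bromide ion with a formal negative charge. The drawn equation is balanced in charge: two neutral molecules on the left, one cation and one anion on the right.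

Two bonds change, and both sit at C1: S7-C1 forms and C1-Br2 breaks. S7 keeps its methyl carbon and its benzylic carbon on both sides of the arrow, and C1 keeps the methoxy oxygen. The benzene ring, with its fluorine atom, stands unchanged on both sides. As drawn, from left to right, this step is a bimolecular alkylation of a sulfide by an alkyl halide to a sulfonium salt.

Two conventions apply to every number that comes next. For the energies, the level is B3LYP-D3(BJ)/ma-def2-SVP (with p functions on hydrogen) in a conductor-like polarizable continuum model of acetonitrile and the energies are given in electronic energy, unless something else is named; a barrier is counted from the complex of the two partners; the geometries were optimised in that medium too. Bond orders are Wiberg bond orders in the IAO basis. The path runs in one stage.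

The atoms to look at on that path are S7 and Br2, each seen from C1. 3% into the stretch of the path in which the bonds change, the electronic energy at B3LYP-D3(BJ)/ma-def2-SVP (with p functions on hydrogen) in a conductor-like polarizable continuum model of acetonitrile stands at 2.8 kcal/mol above the complex of the two partners; S7-C1 is 3.25 Å long (bond order 0.02), C1-Br2 is 2.19 Å long (0.74).

Where does the transition state lie? The transition state lies at 52% of the stretch of the path in which the bonds change.

How far have the bond changes come there? Judged by how far the bond changes have come at the transition state, 51% on average (under 40% early, over 60% late), the transition state is central; the per cent of the stretch says where it lies on the way, which is another measure.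

How high is the barrier? The calculation gives a 7.6 kcal/mol barrier in electronic energy above the complex of the two partners at B3LYP-D3(BJ)/ma-def2-SVP (with p functions on hydrogen) in a conductor-like polarizable continuum model of acetonitrile. Beside it stands an 11.2 kcal/mol barrier in electronic energy above the complex of the two partners at ωB97M-V/def2-TZVP//B3LYP-D3(BJ)/ma-def2-SVP (with p functions on hydrogen) in a conductor-like polarizable continuum model of acetonitrile.

What lengths and bond orders do S7-C1 and C1-Br2 have at the middle of the stretch? 50% into the stretch of the path in which the bonds change, the electronic energy at B3LYP-D3(BJ)/ma-def2-SVP (with p functions on hydrogen) in a conductor-like polarizable continuum model of acetonitrile stands at 7.6 kcal/mol above the complex of the two partners; S7-C1 is 2.70 Å long (bond order 0.24), C1-Br2 is 2.78 Å long (0.26). At 50% of that stretch the path is not yet at its end: the energy there lies 11.4 kcal/mol above the minimum at the product end of the path. The step has a -3.8 kcal/mol reaction energy in electronic energy between the minima at the two ends of the path at B3LYP-D3(BJ)/ma-def2-SVP (with p functions on hydrogen) in a conductor-like polarizable continuum model of acetonitrile.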